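A forecaster was shown the structures of this step, the bonds that change, the level, the medium and what was asked, and it saw no number of the calculation. The reaction as drawn is `CC(C)/[CH:7]=[S+:5]/[O-:3].NC(=O)[CH:4]=[CH2:2]>>CC(C)[C@H:7]1[S:5][O:3][C@@H:4](C(N)=O)[CH2:2]1`. As drawn, from left to right, this step is a 1,3-dipolar cycloaddition of a sulfine (a thiocarbonyl oxide) to an alkene. Partner A is `CC(C)/[CH:7]=[S+:5]/[O-:3]`, which bears O3, S5 and C7, and partner B is `[CH2:2]=[CH:4]C(N)=O`, which bears C2 and C4.

In partner A, C7 carries the isopropyl group and is double-bonded to S5, which in turn carries O3. S5 bears a formal positive charge and O3 a formal negative charge. In partner B the amide group stands on C4, and C2 is the methylene end of the double bond. C7-C2 and O3-C4 are the two new bonds. C7-S5 drops to a single bond, and C2-C4 drops to a single bond. The product is a five-membered ring made up of C7, S5, O3, C4 and C2.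

The forecaster reasoned that the amide group would withdraw electron density from the alkene and leave C2 as the more electrophilic end. It reasoned that C7 would be the more nucleophilic terminus of the dipole. The forecaster judged that O3 would be a harder and less nucleophilic terminus. The C7-C2 bond should therefore be the more developed of the two new bonds, and the forecaster expected O3 to reach toward C4 at a longer distance. The forecaster judged that neither partner would be strongly reactive. It reasoned that the complex of the two partners would lose part of its stabilisation on the way to the transition state. From these points the forecaster inferred a figure for the barrier. It expected a central transition state, midway along the path.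

The calculation locates an endo transition state in which the amide carbonyl group is s-cis to the C2-C4 double bond and the reacting atoms form a ring of five atoms. This saddle point has C7-C2 measuring 2.07 Å at the transition state, and the forecast of 2.20 Å for C7-C2 came out 0.13 Å too long, which counts as a hit. For the oxygen end of the ring, the optimised structure has O3-C4 measuring 2.33 Å; the forecast of 2.40 Å for O3-C4 came out 0.07 Å too long, which counts as a hit. The finished ring has C7-C2 measuring 1.55 Å at the product end of the path and O3-C4 measuring 1.42 Å.

Distances alone leave open how much bonding exists at the saddle point. Charges are IAO charges and bond orders are Wiberg bond orders in the IAO basis, at B3LYP-D3(BJ)/def2-SVP. The two new contacts carry a C7-C2 bond order of 0.47 at the transition state and an O3-C4 bond order of 0.24. Around the ring, the other three bonds show a C7-S5 bond order of 1.27, a C2-C4 bond order of 1.47 and an S5-O3 bond order of 1.18. How far along the way to the product is this structure? C7-C2 has covered 48% of the way to its product bond order, and O3-C4 has covered 24% of the way to its product bond order. The two forming bonds have made 36% of their change in bond order on average. The blind forecast that the transition state would be central does not hold: this is an early transition state. The path has a single stage, and along the path O3-C4 lags behind C7-C2. The optimised structure also has a synchronicity of 0.68 at the transition state. The two partners carry a net charge of -0.01 e on partner A at the transition state and a net charge of 0.01 e on partner B at the transition state.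

The energetics come next. The level is M06-2X/def2-TZVP//B3LYP-D3(BJ)/def2-SVP in the gas phase and the energies are given in electronic energy, unless something else is named; a barrier is counted from the complex of the two partners. Partner A has the HOMO of partner A at -6.7 eV at B3LYP-D3(BJ)/def2-SVP and the LUMO of partner A at -1.9 eV at B3LYP-D3(BJ)/def2-SVP. Partner B has the HOMO of partner B at -6.9 eV at B3LYP-D3(BJ)/def2-SVP and the LUMO of partner B at -1.0 eV at B3LYP-D3(BJ)/def2-SVP. Pairing these orbitals across the two partners gives the two possible gaps: the gap from the HOMO of partner A to the LUMO of partner B at B3LYP-D3(BJ)/def2-SVP, 5.6 eV, is larger than the gap from the HOMO of partner B to the LUMO of partner A at B3LYP-D3(BJ)/def2-SVP, 5.0 eV. Each partner must also be bent into its shape at the saddle point, and the electronic distortion energy of partner A at B3LYP-D3(BJ)/def2-SVP in the gas phase, 15.8 kcal/mol, is larger than that of partner B, 8.7 kcal/mol. Opposite these costs stands an electronic interaction energy of -22.3 kcal/mol between the two distorted partners at the transition state at B3LYP-D3(BJ)/def2-SVP in the gas phase. The step as a whole carries a reaction energy in electronic energy between the minima at the two ends of the path at M06-2X/def2-TZVP//B3LYP-D3(BJ)/def2-SVP in the gas phase that comes to -31.8 kcal/mol. Two barrier figures remain. One of them is a barrier of 2.3 kcal/mol in electronic energy above the separated molecules at B3LYP-D3(BJ)/def2-SVP in the gas phase. The other is a barrier of 20.9 kcal/mol in electronic energy above the complex of the two partners at M06-2X/def2-TZVP//B3LYP-D3(BJ)/def2-SVP in the gas phase. The blind forecast of 17.0 kcal/mol for the barrier in electronic energy above the complex of the two partners at M06-2X/def2-TZVP//B3LYP-D3(BJ)/def2-SVP in the gas phase came out 3.9 kcal/mol too low.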